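The forecaster could see the structures, the bonds that change, the level and the medium; it could see no number of the calculation. The step as drawn is `N#C[C:5]1=[C:2](c2cccc(Cl)c2)[O:7][C:6](=[O:9])[C:4]1=[O:1]>>N#C[C:5]([C:2](c1cccc(Cl)c1)=[O:7])=[C:4]=[O:1].[C-:6]#[O+:9]`. The step drawn here, read from left to right, is a loss of carbon monoxide from a furan-2,3-dione to an alpha-oxoketene.

What do the structures show? The reactant holds a five-membered ring. C6 carries O9 and is bonded to O7 and to C4, and C4 carries O1. The cyano group stands on C5 and the chlorophenyl ring on C2. Two bonds break, O7-C6 and C6-C4, and C6 leaves with O9 as carbon monoxide. The open chain that remains keeps C5 between C2 and C4, with C4 as the ketene carbon and O7 as the ketone oxygen on C2.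

How should these two bonds give way? The forecaster reasoned that both would break in one motion. It reasoned that the bond between the two carbonyl carbons would be the weaker one. It expected O7-C6 to keep its acyl character until late, so C6-C4 should be clearly the longer distance at the transition state.

What should the climb cost, and where should the saddle point lie? The forecaster thought that the cyano group and the developing aroyl group would help by conjugating with the forming ketene. The forecaster expected the breaking of a strong carbon-carbon bond to work against that help. The forecaster concluded that the transition state would be central, with C6-C4 strongly stretched and O7-C6 moderately stretched.

Now the energy of the step. For the energies, unless something else is named, an energy here is a free energy (low modes after Grimme, 1 M) at ωB97M-V/def2-TZVP on geometries from B3LYP-D3(BJ)/def2-SVP in the gas phase and a barrier is counted from the reactant at its lowest located minimum. The step as a whole carries a 3.0 kcal/mol reaction energy in free energy (low modes after Grimme, 1 M) between the separate, relaxed molecules of the two sides at ωB97M-V/def2-TZVP//B3LYP-D3(BJ)/def2-SVP in the gas phase. Between its two ends the calculation finds a barrier that comes to 24.9 kcal/mol in free energy (low modes after Grimme, 1 M) above the reactant at its lowest located minimum at ωB97M-V/def2-TZVP//B3LYP-D3(BJ)/def2-SVP in the gas phase. The blind forecast of 29.0 kcal/mol for the barrier in free energy (low modes after Grimme, 1 M) above the reactant at its lowest located minimum at ωB97M-V/def2-TZVP//B3LYP-D3(BJ)/def2-SVP in the gas phase came out 4.1 kcal/mol too high.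

How far do the breaking bonds stretch? The path opens with O7-C6 at 1.40 Å at the reactant end of the path and arrives at O7-C6 at 2.19 Å at the transition state. The forecast of 1.72 Å for O7-C6 came out 0.47 Å too short.

The carbon-carbon bond comes next. The optimised structures have C6-C4 at 1.55 Å at the reactant end of the path and then C6-C4 at 2.19 Å at the transition state. The forecast of 2.05 Å for C6-C4 came out 0.14 Å too short, which counts as a hit.

What has happened to the bonding around the ring at the saddle point? The bond orders are of Wiberg's kind, in the IAO basis and the charges are IAO charges, at B3LYP-D3(BJ)/def2-SVP. The two breaking bonds stand at a bond order of 0.17 for O7-C6 at the transition state and a bond order of 0.28 for C6-C4. On the ketone side the structure has a bond order of 1.66 for O7-C2 and a bond order of 1.08 for C5-C2. On the ketene side it has a bond order of 1.38 for C4-C5 and a bond order of 2.05 for C4-O1. The departing carbon monoxide shows a bond order of 2.45 for C6-O9.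

Where does the charge stand? C6 goes from a charge of 0.47 e on C6 at the reactant end of the path to a charge of 0.25 e on C6 at the transition state. C4 goes from a charge of 0.31 e on C4 at the reactant end of the path to a charge of 0.47 e on C4 at the transition state. The ring oxygen goes from a charge of -0.30 e on O7 at the reactant end of the path to a charge of -0.40 e on O7 at the transition state.

How does the path run, and how far along it is the saddle point? The path has a single stage. Along the path O7-C6 changes before C6-C4. The step has a synchronicity of 0.90 at the transition state. O7-C6 has made 83% of its change in bond order at the transition state, and C6-C4 has made 69% of its change in bond order. The forecast that O7-C6 would lag behind, leaving C6-C4 clearly the longer distance, does not hold. On average the two breaking bonds stand at 76% of their change in bond order. The blind forecast that the transition state would be central does not hold: the saddle point is late.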